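Which bonds change in this step, and what do two kinds of calculation give for its barrier? The groups at the reacting atoms can be read off the reaction as drawn: `COC(=O)[c:9]1c(=O)o[cH:4][cH:6][cH:8]1.C[C:2](Cl)=[CH2:3]>>COC(=O)[C@@:9]12C(=O)O[C@@H:4]([CH:6]=[CH:8]1)[C@:2](C)(Cl)[CH2:3]2`. The step drawn here, read from left to right, is a Diels-Alder reaction of a 2-pyrone with an alkene. The pyrone `COC(=O)[c:9]1[cH:8][cH:6][cH:4]oc1=O` is a six-membered ring of five carbons and one oxygen, with a lactone carbonyl carbon between the ring oxygen and C9. C9 bears the methyl ester group and stands next to that carbonyl carbon. C4 carries one hydrogen and is bonded to the ring oxygen. Between these two reacting carbons lie C8 and C6, each with one hydrogen; C8 is bonded to C9, and C6 to C4. The alkene `[CH2:3]=[C:2](C)Cl` has two unlike ends: C2 bears a methyl group and a chlorine, and C3 is a methylene end. Two bonds form: C9-C3 joins the ester-bearing carbon to the methylene end, and C4-C2 joins the carbon on the ring oxygen to the carbon with the chlorine. C3-C2 drops to a single bond. C9-C8 drops to a single bond, C6-C4 drops to a single bond, and C8-C6 rises to a double bond. New in the product `COC(=O)[C@:9]12[CH:8]=[CH:6][C@H:4](OC1=O)[C@:2](C)(Cl)[CH2:3]2` is a six-membered carbon ring made of C9, C3, C2, C4, C6 and C8. In it C9 has four carbon neighbours, C4 bears the ring oxygen, one hydrogen and two carbons, and C2 bears the chlorine, the methyl group and two ring carbons. The geometries come from B3LYP-D3(BJ)/def2-SVP; the barriers, electronic energies in the gas phase, count from the separated molecules. From M06-2X/def2-TZVP to ωB97M-V/def2-TZVP this step's barrier goes from 23.8 kcal/mol to 23.5 kcal/mol: by -0.3 kcal/mol. For that change the class's median is +0.1 kcal/mol over 180 steps computed alike; eight of ten lie between -0.3 kcal/mol and +0.4 kcal/mol; this step lies at the lower edge of that span. The class's median move is small, +0.1 kcal/mol, so it is the allowance that counts; take the barrier at M06-2X/def2-TZVP of a next step computed alike and add the median of its class; the barrier at ωB97M-V/def2-TZVP should lie within 0.4 kcal/mol of that: it held in eight of ten or more of these steps. This step's own barriers, 23.8 kcal/mol at M06-2X/def2-TZVP and 23.5 kcal/mol at ωB97M-V/def2-TZVP, differ by 0.3 kcal/mol; adding the median gives 23.9 kcal/mol and leaves 0.4 kcal/mol: within the allowance; for this one step adding the median widens the miss. The 180 steps counted include this step.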